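For the step `C(C)(Nc1nc(cs1)-c1cccc(NS(c2cccc(c2)[C:7]#[CH:8])(=O)=O)c1)=O.C1CC(CCC1)[N:2]=[N+:6]=[N-:1]>>CC(Nc1scc(-c2cccc(c2)NS(=O)(c2cc(ccc2)-[c:7]2[n:1][n:6][n:2](C3CCCCC3)[cH:8]2)=O)n1)=O`, the forecaster thought of two linear units that would have to bend. As drawn, the step is a cycloaddition of an azide to a terminal alkyne that gives the 1,4-triazole. The forecaster was shown the structures, the bonds that change, the method and the questions, and no number.

In the substrate the alkyne joins C7 to C8. C7 is bonded to a benzene ring at the meta position to the sulfonyl group, and C8 carries only hydrogen. The same molecule holds a sulfonamide link and a thiazole ring with an acetamide group. In the cyclohexyl azide the nitrogen chain runs N2, N6, N1, and N2 is the atom bonded to the cyclohexyl ring. In the product, C8-N2 and C7-N1 are new bonds.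

The forecaster reasoned that bending the two linear units would be the main cost of the barrier and that substituents would change this cost little. The forecaster assumed only a mild effect from the aryl group on C7 and from the sulfonamide group. A small effect should also come from the cyclohexyl group, which would face the unhindered C8. The forecaster reasoned that the attraction between the bound partners would be lost and would add to the barrier. It thought that the large substrate could bind the azide in that pairing, and that this would raise the barrier a little further.

The forecaster expected both forming bonds to be long at the transition state. It reasoned that substantial frontier-orbital density on N2 and the unhindered end at C8 should favour C8-N2. The aryl group on C7 could stabilise developing charge or radical character at that carbon, so C7-N1 should be the longer bond.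

The origin of energies and coordinates is OrbMol v2, which is a neural network potential. The potential approximates ωB97M-V with def2-TZVPD. A small network taught on related steps at the potential's target DFT level corrected both geometries and energies. Energies are gas-phase electronic energy, measured from the complex of the two partners. The calculation yields a 26.5 kcal/mol barrier for this step, and the blind forecast of 22.0 kcal/mol for the barrier ended up 4.5 kcal/mol too low. The step also carries a -68.5 kcal/mol reaction energy, from start to end of the path. A single arrangement and conformer of the partners was followed, and a lower one is not ruled out.

In the product the optimised structure shows C8-N2 of length 1.35 Å at the path's end and a C7-N1 distance of 1.36 Å at the product end of the path. The saddle point between the two sides needs a measure of bonding as well. Bond orders (Wiberg) and charges are those of GFN2-xTB. For the forming bonds, the computed structure has a bond order of 0.28 for C8-N2 at the saddle and a bond order of 0.24 for C7-N1. Inside the alkyne and the azide, the same structure has a bond order of 2.53 for C8-C7, a bond order of 1.49 for N2-N6 and a bond order of 2.07 for N6-N1.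

The geometry of that structure comes next. The hydrogen-bearing carbon and the substituted nitrogen stand at a C8-N2 distance of 2.09 Å at the transition state, and the guess of 2.08 Å for C8-N2 came out 0.01 Å too short. At the aryl-bearing carbon, the optimised structure has C7-N1 measuring 2.21 Å at the saddle; the forecast of 2.24 Å for C7-N1 lay 0.03 Å too long.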